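`[N-:7]=[N+:1]=[O:5].COB(OC)/[CH:2]=[CH:8]/C`

On the alkene, C2 carries the dimethoxyboryl group and C8 carries the methyl group, and each of these two carbons keeps one hydrogen. In nitrous oxide, N7 is the terminal nitrogen, N1 the central nitrogen and O5 the oxygen. The reaction as drawn is `[N-:7]=[N+:1]=[O:5].COB(OC)/[CH:2]=[CH:8]/C>>COB(OC)[C@H:2]1[N:7]=[N:1][O:5][C@@H:8]1C`. The step drawn here, read from left to right, is a 1,3-dipolar cycloaddition of nitrous oxide to an alkene. The drawing has N7-C2 and O5-C8 as the two new bonds, so N7 goes to the boron-bearing carbon and O5 to the methyl-bearing carbon. C8-C2 drops to a single bond, and so does O5-N1. A five-membered ring closes through C2, N7, N1, O5 and C8.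

From these structures the forecaster reasoned that nitrous oxide would be a reluctant dipole. It reasoned that the linear molecule would be very stable and that bending it toward ring closure would carry a considerable cost. The forecaster argued, mistakenly, that the empty p orbital on boron would make C2 the electrophilic end, when such an acceptor makes the far carbon, C8, the electrophilic one. It took N7 for the nucleophilic end, probably wrongly, since in nitrous oxide that is usually the oxygen, and reasoned that N7 would bond to C2 and that the methyl group would stabilize partial positive charge at C8. On those premises, the match of polarity should lower the barrier somewhat relative to an unsubstituted alkene. The forecaster judged that the inertness of the dipole would still dominate and that the alkoxy groups on boron would dampen the acceptor strength. For the reaction energy, the forecaster reasoned that trading two pi bonds for two sigma bonds should release energy. It expected the new ring and the weak nitrogen-nitrogen double bond to take back part of that, along with the lost delocalization of nitrous oxide. It concluded that the step would still release energy overall.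

The height of the saddle point comes next. Here the level is ωB97M-V/def2-TZVP//B3LYP-D3(BJ)/def2-SVP in the gas phase, energies are told in electronic energy and a barrier is measured from the separated molecules, save where something else is named. The calculation assigns the step a barrier that comes to 25.7 kcal/mol above the separated molecules, in electronic energy at ωB97M-V/def2-TZVP//B3LYP-D3(BJ)/def2-SVP in the gas phase. The blind forecast of 26.0 kcal/mol for the barrier in electronic energy above the separated molecules at ωB97M-V/def2-TZVP//B3LYP-D3(BJ)/def2-SVP in the gas phase lies 0.3 kcal/mol over the calculated value and counts as a hit.

The same saddle point can be quoted in other kinds of energy. Zero-point energy comes first, with a barrier that comes to 26.7 kcal/mol above the separated molecules, in electronic energy with zero-point energy at ωB97M-V/def2-TZVP//B3LYP-D3(BJ)/def2-SVP in the gas phase. The enthalpy of activation is the heat content of the saddle point minus that of the separated molecules, with vibrational, rotational and translational energy counted in. Enthalpy gives a barrier that comes to 25.9 kcal/mol above the separated molecules, in enthalpy at ωB97M-V/def2-TZVP//B3LYP-D3(BJ)/def2-SVP in the gas phase. Free energy comes next, with a barrier that comes to 38.0 kcal/mol above the separated molecules, in free energy (harmonic, 1 atm) at ωB97M-V/def2-TZVP//B3LYP-D3(BJ)/def2-SVP in the gas phase. The treatment of the low modes then gives a barrier that comes to 38.3 kcal/mol above the separated molecules, in free energy (low modes after Grimme, 1 atm) at ωB97M-V/def2-TZVP//B3LYP-D3(BJ)/def2-SVP in the gas phase. Turning to the other standard state, the harmonic treatment gives a barrier that comes to 36.1 kcal/mol above the separated molecules, in free energy (harmonic, 1 M) at ωB97M-V/def2-TZVP//B3LYP-D3(BJ)/def2-SVP in the gas phase, and the treatment of low modes gives a barrier that comes to 36.4 kcal/mol above the separated molecules, in free energy (low modes after Grimme, 1 M) at ωB97M-V/def2-TZVP//B3LYP-D3(BJ)/def2-SVP in the gas phase.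

The path ends at the ring `COB(OC)[C@H]1N=NO[C@@H]1C`. The calculation reports a reaction energy of -11.2 kcal/mol between the separate, relaxed molecules of the two sides, in electronic energy at ωB97M-V/def2-TZVP//B3LYP-D3(BJ)/def2-SVP in the gas phase. The blind forecast of -18.0 kcal/mol for the reaction energy in electronic energy between the separate, relaxed molecules of the two sides at ωB97M-V/def2-TZVP//B3LYP-D3(BJ)/def2-SVP in the gas phase lies 6.8 kcal/mol under the calculated value. The path itself has a reaction energy of -7.4 kcal/mol between the minima at the two ends of the path, in electronic energy at ωB97M-V/def2-TZVP//B3LYP-D3(BJ)/def2-SVP in the gas phase. The geometry level has a reaction energy of -2.1 kcal/mol between the minima at the two ends of the path, in electronic energy at B3LYP-D3(BJ)/def2-SVP in the gas phase.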